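`C=[CH:2]C.O=[C:3](O)[N:5](O)O`

Which bonds have to be made and broken among C2, C3, N5 and H2 in `C=[CH:2]C.O=[C:3](O)[N:5](O)O>>C=[C:2](C)[C:3](=O)O.O[NH:5]O`?

In this step a carbon-carbon bond forms, a hydrogen-nitrogen bond forms, a carbon-hydrogen bond breaks and a carbon-nitrogen bond breaks; the steps of its class, steps that start from two molecules, taken from a public data set and computed anew, all share this pattern of bonds between the same elements. For the class it counts which bonds change and which of them share an atom, nothing else in the molecules; no member has more than 10 non-hydrogen atoms.

What are the two molecules? One is propene. Its C2 is the inner carbon of the double bond, and it bears the methylene end, the methyl group and H2. In the other molecule, carbon C3 is joined to nitrogen N5. C3 also carries a carbonyl oxygen and a hydroxyl group, and N5 carries two hydroxyl groups.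

Which atom goes to which partner? H2 passes from the propene to the nitrogen: C2-H2 breaks and H2-N5 forms. C3 passes the other way, from the nitrogen to the propene: N5-C3 breaks and C2-C3 forms. At the saddle point the reacting atoms form a ring of four atoms, in the sequence C2, C3, N5, H2.

What is new in the products? C2 now bears a carboxylic acid group where H2 stood, and the acid product is methacrylic acid. The new bond at N5 is to H2, on a nitrogen with two hydroxyl groups.

Both barriers are electronic energies in the gas phase, counted from the separated molecules, on geometries from B3LYP-D3(BJ)/def2-SVP.

From M06-2X/def2-TZVP to ωB97M-V/def2-TZVP this step's barrier goes from 77.0 kcal/mol to 77.1 kcal/mol: by +0.1 kcal/mol. Over 130 steps of the class, computed alike, that change has a median of 0.0 kcal/mol; its middle eight tenths run from -0.9 kcal/mol to +0.5 kcal/mol: this step lies inside that span. In the median the class hardly moves, by 0.0 kcal/mol: what matters is the allowance; the barrier at ωB97M-V/def2-TZVP of a next step computed alike is estimated by its barrier at M06-2X/def2-TZVP with the class's median added, give or take 0.9 kcal/mol: the sum lay that near in eight of ten or more of the steps counted. With nothing added this step's barriers at M06-2X/def2-TZVP and at ωB97M-V/def2-TZVP lie 0.1 kcal/mol apart; with the median added the sum reads 77.0 kcal/mol and misses by 0.1 kcal/mol: within the allowance. This step is one of the 130 steps counted.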